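`CC[C:2](C)=[C:3]=O.CC(C)[CH:1]=[O:6]`

Study notes, ketene plus aldehyde. C2 carries an ethyl and a methyl group and is double-bonded to C3, and C3 also holds the ketene oxygen. C1 is the aldehyde carbon, with an isopropyl group and a hydrogen on it, and O6 is the aldehyde oxygen. The whole reaction, labels included, is `CC[C:2](C)=[C:3]=O.CC(C)[CH:1]=[O:6]>>CC[C@:2]1(C)[C:3](=O)[O:6][C@H:1]1C(C)C`. Two bonds form: C2-C1 and C3-O6. C2-C3 drops to a single bond, and C1-O6 drops to a single bond. The product is drawn with a four-membered ring. Going round it, the members are C2, C3, O6 and C1, and C3 keeps its oxygen as a carbonyl group outside the ring. C2 still holds the ethyl and the methyl, and C1 still holds the isopropyl group and its hydrogen. Both C2 and C1 are drawn as defined stereocentres.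

From the structures alone one would expect C3 to be strongly electrophilic and O6 to be the most nucleophilic site of its partner. The forecaster reasoned that O6 would attack C3 as the natural first motion. That attack should push negative charge onto the ketene oxygen and leave positive charge on C1. Only then would the enolate-type carbon C2 close onto the cationic C1. The forecaster concluded that C3-O6 would change before C2-C1. The forecaster argued that no catalyst would be there to activate the aldehyde, and that nothing around the pair would stabilise the charge. The forecaster inferred a figure for the barrier from this. With the carbon-oxygen bond running ahead, the forecaster expected the transition state to be late. It reasoned that the second bond would close beyond the saddle, and that the path would run in two stages through a single transition state.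

Now the path itself. For everything below, energies are given in electronic energy at B3LYP-D3(BJ)/def2-SVP in the gas phase, unless something else is named, and a barrier is counted from the complex of the two partners. Also, by bond order is meant the Wiberg bond order in the IAO basis.

What do the two new contacts look like partway up? 25% into the stretch of the path in which the bonds change, the electronic energy at B3LYP-D3(BJ)/def2-SVP in the gas phase stands at 26.9 kcal/mol above the complex of the two partners; C2-C1 is 2.40 Å long (bond order 0.22), C3-O6 is 1.91 Å long (0.32).

Next question: where is the top? The transition state lies at 29% of the stretch of the path in which the bonds change. The saddle point comes out with a barrier of 27.4 kcal/mol in electronic energy above the complex of the two partners at B3LYP-D3(BJ)/def2-SVP in the gas phase. Right beside it goes a barrier of 28.7 kcal/mol in electronic energy above the complex of the two partners at ωB97M-V/def2-TZVP//B3LYP-D3(BJ)/def2-SVP in the gas phase. The blind forecast of 27.0 kcal/mol for the barrier in electronic energy above the complex of the two partners at B3LYP-D3(BJ)/def2-SVP in the gas phase lies 0.4 kcal/mol under the calculated value and counts as a hit. Then the position of the saddle: the blind forecast that the transition state would be late does not hold: judged by how far the bond changes have come, the transition state is early.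

Past the top, keep watching the same four atoms, since they are the ring of the product. 75% into the stretch of the path in which the bonds change, the electronic energy at B3LYP-D3(BJ)/def2-SVP in the gas phase stands at 1.0 kcal/mol above the complex of the two partners; C2-C1 is 1.77 Å long (bond order 0.84), C3-O6 is 1.40 Å long (0.95).

How do the two new bonds run along the whole stretch? In the calculation, C3-O6 is half changed at 35% of the stretch of the path in which the bonds change, and C2-C1 is half changed at 40% of that stretch. The blind forecast that C3-O6 would change before C2-C1 along the path stays open: the calculation does not settle it. Last note, on the profile as a whole: the forecast that the path would run in two stages does not hold: the path runs in one stage.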